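A: Begin with what the forecaster could see. It had the two drawn structures, `C[CH:7]([CH:4](N)[OH:9])[N:5](C)N` and `CC(O)C(N)N(C)N`, the list of bonds that change, and the method and medium. It had no energy, no length and no charge from the calculation.

B: And the drawn change is what?

A: Two neighbouring carbons swap their heteroatom groups. C4 carries an amino group and the hydroxyl oxygen O9. C7 carries a methyl group and the hydrazinyl nitrogen N5. C4-O9 breaks and C7-O9 forms. C7-N5 breaks and C4-N5 forms. The whole step reads `C[N:5](N)[CH:7](C)[CH:4](N)[OH:9]>>C[N:5](N)[CH:4](N)[CH:7](C)[OH:9]`.

B: How did the forecaster picture the passage?

A: The forecaster pictured both groups crossing the same carbon-carbon bond at once, each expected to bridge C4 and C7 through two partial bonds. It reasoned that two bonds to heteroatoms would be stretched at once and that the lone pairs could only partly help the carbons. The forecaster thought the amino and methyl groups would lend some help that should not offset the cost. The forecaster concluded that the barrier would be very high.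

B: And the place of the saddle point?

A: The forecaster judged the two isomers to be of similar stability, so it expected a transition state midway between them. For the lengths, it reasoned that both breaking bonds would be stretched but not severed. The forecaster thought C7-N5 would be the longer of the two, because it judged that bond to be longer and weaker from the start.

B: Then geometry. Where do the breaking bonds start?

A: The optimised reactant has C4-O9 measuring 1.42 Å at the reactant end of the path and C7-N5 measuring 1.47 Å.

B: And at the saddle point, taking the oxygen side to begin with?

A: There the calculation finds C4-O9 measuring 2.09 Å at the transition state. On this distance, the forecast of 2.02 Å for C4-O9 is 0.07 Å shorter than the calculated value and counts as a hit.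

B: The nitrogen side?

A: The same structure shows C7-N5 measuring 2.12 Å. The forecast of 2.12 Å for C7-N5 is exactly the calculated value and counts as a hit.

B: The forming bonds complete the ring of four reacting atoms. What are they?

A: They come out as C4-N5 measuring 2.24 Å and C7-O9 measuring 1.89 Å.

B: Lengths alone do not tell how far each bond has come. What is the yardstick?

A: A word on that: the bond orders are of Wiberg's kind, in the IAO basis and the charges are IAO charges, at B3LYP-D3(BJ)/def2-SVP. By that yardstick C4-O9 stands at 76% of its change in bond order at the transition state, and C7-N5 stands at 67% of its change in bond order. For the forming pair, C7-O9 stands at 40% of its change in bond order, while C4-N5 stands at 16% of its change in bond order.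

B: What of the four as a set?

A: The four forming and breaking bonds have made 50% of their change in bond order on average. As to where the saddle point lies, the blind forecast that the transition state would be central holds: the saddle point is central.

B: Do the two ends differ in energy? State the convention.

A: The convention: barriers are counted from the minimum at the reactant end of the path; unless something else is named they are given in electronic energy, in the gas phase, at ωB97M-V/def2-TZVP//B3LYP-D3(BJ)/def2-SVP. Between the isomers the computation yields a reaction energy in electronic energy between the minima at the two ends of the path at ωB97M-V/def2-TZVP//B3LYP-D3(BJ)/def2-SVP in the gas phase that comes to 1.2 kcal/mol.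

B: How high is the climb?

A: The exchange faces a 90.7 kcal/mol barrier in electronic energy above the minimum at the reactant end of the path at ωB97M-V/def2-TZVP//B3LYP-D3(BJ)/def2-SVP in the gas phase. For that height, the blind forecast of 58.0 kcal/mol for the barrier in electronic energy above the minimum at the reactant end of the path at ωB97M-V/def2-TZVP//B3LYP-D3(BJ)/def2-SVP in the gas phase lies 32.7 kcal/mol under the calculated value.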